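`C1CC1[N+:5](=[CH2:8])[O-:9].FC(F)(F)[CH:2]=[CH2:7]`

The ring in which the bonds change has five atoms, C8, N5, O9, C2 and C7, and the reaction as drawn shows where each of them starts: `C1CC1[N+:5](=[CH2:8])[O-:9].FC(F)(F)[CH:2]=[CH2:7]>>FC(F)(F)[C@@H:2]1[O:9][N:5](C2CC2)[CH2:8][CH2:7]1`. As drawn, from left to right, this step is a 1,3-dipolar cycloaddition of a nitrone to an alkene. On the left, N5 carries a formal positive charge, a cyclopropyl group, a double bond to the methylene carbon C8 and a single bond to O9, which carries the formal negative charge. The other molecule has a double bond between C2, which bears the trifluoromethyl group, and the terminal carbon C7. Two bonds form in this step: C8-C7 joins the methylene carbon of the nitrone to the terminal alkene carbon, and O9-C2 joins the oxygen to the carbon that bears the trifluoromethyl group. C8-N5 drops to a single bond, and C7-C2 drops to a single bond. On the right stands a saturated five-membered ring, with the cyclopropyl group on N5 and the trifluoromethyl group on C2. The transition state of this step is endo, with the trifluoromethyl group as the reference group.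

One saddle point connects these structures, yet the word barrier can stand for several numbers. How high is the saddle point above the separated molecules? How far does that figure move when the same structures are taken to other levels of theory, and how far when a continuum medium replaces the gas phase? And where does the step end in energy?

As a convention, what follows is electronic energy at ωB97M-V/def2-TZVP on geometries from B3LYP-D3(BJ)/def2-SVP in the gas phase, with each barrier counted from the separated molecules, wherever nothing else is named. For this saddle point the calculation finds a 13.4 kcal/mol barrier at ωB97M-V/def2-TZVP//B3LYP-D3(BJ)/def2-SVP in the gas phase, in electronic energy, above the separated molecules.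

Now the level of theory alone changes: keeping the structures of the saddle point and of the minima on both sides as B3LYP-D3(BJ)/def2-SVP gave them, the barrier in electronic energy above the separated molecules in the gas phase is 7.8 kcal/mol at B3LYP-D3(BJ)/def2-SVP, 13.1 kcal/mol at B3LYP-D3(BJ)/def2-TZVP, 11.9 kcal/mol at M06-2X/6-311+G(d,p) and 13.4 kcal/mol at ωB97M-V/def2-TZVP. Against the level that supplied the geometries, the step shows two shifts. In one comparison, from B3LYP-D3(BJ)/def2-SVP to B3LYP-D3(BJ)/def2-TZVP//B3LYP-D3(BJ)/def2-SVP the barrier, counted from the separated molecules, rises by 5.3 kcal/mol; both barriers are in electronic energy in the gas phase. In the other, from B3LYP-D3(BJ)/def2-SVP to M06-2X/6-311+G(d,p)//B3LYP-D3(BJ)/def2-SVP the barrier, counted from the separated molecules, rises by 4.1 kcal/mol; both barriers are in electronic energy in the gas phase.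

The medium is the last variation, and four continuum treatments stand beside the gas phase. They pair up by solvent. In the first pair, the barrier, counted from the separated molecules, rises by 1.2 kcal/mol on the way from the gas phase into a conductor-like polarizable continuum model of acetonitrile, at B3LYP-D3(BJ)/def2-SVP, in electronic energy. In the same pair, the barrier, counted from the separated molecules, moves by 0.0 kcal/mol on the way from the gas phase into the SMD (solvation model based on density) continuum model of acetonitrile, at B3LYP-D3(BJ)/def2-SVP, in electronic energy: the two values count as about the same. In the second pair, the barrier, counted from the separated molecules, moves by 0.7 kcal/mol on the way from the gas phase into a conductor-like polarizable continuum model of toluene, at B3LYP-D3(BJ)/def2-SVP, in electronic energy: the two values count as about the same. With its partner treatment, the barrier, counted from the separated molecules, moves by 0.3 kcal/mol on the way from the gas phase into the SMD (solvation model based on density) continuum model of toluene, at B3LYP-D3(BJ)/def2-SVP, in electronic energy: the two values count as about the same.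

What remains is the place where the path leads, the five-membered ring on the right of the drawing. The step shows a -26.5 kcal/mol reaction energy at B3LYP-D3(BJ)/def2-SVP in the gas phase, in electronic energy, between the minima at the two ends of the path. The path ends with a -31.0 kcal/mol reaction energy at ωB97M-V/def2-TZVP//B3LYP-D3(BJ)/def2-SVP in the gas phase, in electronic energy, between the minima at the two ends of the path.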